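A: Take the groups on the reacting atoms as drawn in `Fc1cccc([C:3]([CH2:4][O:8][CH:5]=[CH2:9])=[CH2:7])c1>>Fc1cccc([C:3](=[CH2:4])[CH2:7][CH2:9][CH:5]=[O:8])c1`. A fluorophenyl ring sits on C3, with the fluorine meta to the point of attachment. C3 has two other neighbours: C7, a methylene end held by a double bond, and C4, a methylene joined by a single bond. C4 carries the ether oxygen O8, and O8 leads on to C5, a carbon with one hydrogen that is doubly bonded to the methylene end C9.

B: So two carbon-carbon double bonds, with C4 and O8 as the link between them. Where do the ends meet?

A: C7 and C9 are the two free methylene ends, and C9-C7 forms between them. At the other side of the chain, O8-C4 breaks.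

B: That is one bond made and one lost. What becomes of the two double bonds?

A: C9-C5 drops to a single bond and C5-O8 rises to a double bond, so the vinyl ether end becomes an aldehyde. On the allyl side, C3-C7 drops to a single bond and C4-C3 rises to a double bond.

B: Does the aryl ring take part?

A: It appears in no bond that changes, and it stays on C3. The drawn product `[CH2:4]=[C:3]([CH2:7][CH2:9][CH:5]=[O:8])c1cccc(F)c1` has C3 bearing the ring and the methylene end C4, while C7 and C9 form a two-carbon bridge out to the aldehyde carbon C5.

B: And all of that happens at one saddle point?

A: All six changes belong in the same step, and at the transition state the reacting atoms form a ring of six atoms, C3, C4, O8, C5, C9 and C7, in a boat shape.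

B: How high is that boat, counted from the starting ether?

A: No structure was relaxed in a solvent: each number there rests on single points at the gas-phase geometries and is set against the gas phase; energies are electronic, at B3LYP-D3(BJ)/def2-SVP, the barrier counted from the minimum at the reactant end of the path; 0.5 kcal/mol or less counts as about the same. For this path the calculation finds a barrier of 29.3 kcal/mol in the gas phase.

B: With the conductor-like model, acetonitrile lowers the barrier by 0.7 kcal/mol; toluene lowers it by 0.4 kcal/mol: the second counts as about the same as in the gas phase. With SMD, acetonitrile lowers the barrier by 0.8 kcal/mol; toluene lowers it by 0.9 kcal/mol.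

A: The conductor-like model and SMD lie within 0.5 kcal/mol of each other in the barrier, for each solvent. Charges are IAO charges. The labelled atoms are C3, C4 and C7 of the allyl unit, the ether oxygen O8, and C5 and C9 of the vinyl group, and at them C9-C7 forms, O8-C4 breaks, C5-O8 and C4-C3 rise to double bonds, and C9-C5 and C3-C7 drop to single bonds. At the transition state the labelled atoms bear 0.12 e more charge, signs aside, than at the reactant end of the path.

B: In every 100 steps computed alike whose labelled atoms bear over 0.10 e more charge, signs aside, at the transition state, acetonitrile in the conductor-like model lowers the barrier in 64, raises it in 16 and leaves it about the same in 20: this step belongs to the 64 with the lower barrier; in SMD acetonitrile lowers this step's barrier.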